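`O[C:9](O)=[CH2:6].N#C[CH2:1][CH3:8]`

C9-H1 and C6-H8 have to form, and H1-C1 and H8-C8 have to break. H1 and H8 pass from `[CH3:8][CH2:1]C#N` to `[CH2:6]=[C:9](O)O`, which leaves `[CH2:8]=[CH:1]C#N` and `[CH3:6][CH:9](O)O`. C1-C8 rises to a double bond, and C9-C6 drops to a single bond. C1 carries the cyano group, C9 carries two hydroxyl groups, and C6 is a methylene end.

What shape does the step pass through? At the saddle point the reacting atoms form a ring of six atoms: C9, H1, C1, C8, H8 and C6. This saddle point and the minima on both sides were optimised at B3LYP-D3(BJ)/def2-SVP in the gas phase, and every other level here is a single point on those geometries.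

How high is the saddle point at the level of its own geometry, and what lies between the two sides? What follows is electronic energy at B3LYP-D3(BJ)/def2-SVP in the gas phase wherever nothing else is named, with each barrier counted from the separated molecules. The step has a barrier of 49.9 kcal/mol in electronic energy above the separated molecules at B3LYP-D3(BJ)/def2-SVP in the gas phase. It comes with a 5.6 kcal/mol reaction energy in electronic energy between the separate, relaxed molecules of the two sides at B3LYP-D3(BJ)/def2-SVP in the gas phase.

What does B3LYP/def2-SVP give for these two quantities? The single point on those geometries yields a barrier of 55.1 kcal/mol in electronic energy above the separated molecules at B3LYP/def2-SVP//B3LYP-D3(BJ)/def2-SVP in the gas phase. The two sides then come with a 5.7 kcal/mol reaction energy in electronic energy between the separate, relaxed molecules of the two sides at B3LYP/def2-SVP//B3LYP-D3(BJ)/def2-SVP in the gas phase. Going from B3LYP-D3(BJ)/def2-SVP to B3LYP/def2-SVP//B3LYP-D3(BJ)/def2-SVP, in electronic energy in the gas phase, raises the barrier, counted from the separated molecules, by 5.1 kcal/mol.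

What does M06-2X/def2-TZVP give, with another functional and another basis set? Its single point brings a barrier of 58.8 kcal/mol in electronic energy above the separated molecules at M06-2X/def2-TZVP//B3LYP-D3(BJ)/def2-SVP in the gas phase. For the two sides there is a 5.2 kcal/mol reaction energy in electronic energy between the separate, relaxed molecules of the two sides at M06-2X/def2-TZVP//B3LYP-D3(BJ)/def2-SVP in the gas phase. Going from B3LYP-D3(BJ)/def2-SVP to M06-2X/def2-TZVP//B3LYP-D3(BJ)/def2-SVP, in electronic energy in the gas phase, raises the barrier, counted from the separated molecules, by 8.8 kcal/mol.

What does ωB97M-V/def2-TZVP give, with the basis set of the level before it and a functional of its own? For this saddle point the single point delivers a barrier of 59.2 kcal/mol in electronic energy above the separated molecules at ωB97M-V/def2-TZVP//B3LYP-D3(BJ)/def2-SVP in the gas phase. The two sides come with a 5.3 kcal/mol reaction energy in electronic energy between the separate, relaxed molecules of the two sides at ωB97M-V/def2-TZVP//B3LYP-D3(BJ)/def2-SVP in the gas phase. Going from B3LYP-D3(BJ)/def2-SVP to ωB97M-V/def2-TZVP//B3LYP-D3(BJ)/def2-SVP, in electronic energy in the gas phase, raises the barrier, counted from the separated molecules, by 9.2 kcal/mol.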